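`C=[C:3]([NH2:1])[N:4](O)[C:2](C)=O`

Look at the reactant and you find an amino group, N1, and a methylene end on C3, with a hydroxyl group and an acetyl group on N4, whose carbonyl carbon is C2: `C=[C:3]([NH2:1])[N:4](O)[C:2](C)=O>>C[C:2](=O)[NH2:1].C=[C:3]=[N:4]O`. The bonds that change in this step: a carbon-nitrogen bond forms, two carbon-nitrogen bonds break and a carbon-nitrogen single bond becomes a double bond; the members of its class, steps that start from one molecule, drawn from a public data set and recomputed here, share this pattern. For the class it counts which bonds change and which of them share an atom, nothing else in the molecule; no member has more than 10 non-hydrogen atoms.

What are you looking at? One molecule, in which C3 belongs to a carbon-carbon double bond and carries both nitrogens, while N4 is the nitrogen of an amide and links C3 to the carbonyl carbon. Which atoms carry the change? Four of them: N1, C2, C3 and N4. At the saddle point these reacting atoms form a ring of four atoms.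

Where does the amino group end up? On the carbonyl carbon: C2-N1 forms and C3-N1 breaks. And N4? N4-C2 breaks, and N4-C3 rises to a double bond.

What comes out? Two molecules. One is acetamide, where C2 now bears the amino group. The other is a ketenimine: C3 now stands between two double bonds, one to its methylene carbon and the new one to N4, and N4 bears the hydroxyl group.

The two barriers are taken from the minimum at the reactant end of the path; one level serves throughout, B3LYP-D3(BJ)/def2-SVP, for geometries and harmonic frequencies too; free energies are for an ideal gas at 1 atm, 298.15 K; in this class one molecule passes through the saddle point. To reach a free energy of activation the electronic barrier is corrected for zero-point energy, for thermal enthalpy and, through minus the temperature times its change, for entropy. This step has an electronic barrier of 62.2 kcal/mol; in free energy it stands at 61.5 kcal/mol: a correction of -0.7 kcal/mol. 156 steps counted for the class: a median correction of -1.9 kcal/mol, four in five between -3.6 kcal/mol and -0.6 kcal/mol; this step's correction lies inside that range. To estimate a further step of this class, take 1.9 kcal/mol off its electronic barrier and expect to be within 1.7 kcal/mol, as for at least four in five counted steps. Here: 62.2 kcal/mol less 1.9 kcal/mol leaves 60.3 kcal/mol, against 61.5 kcal/mol computed: 1.2 kcal/mol apart, inside the margin.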